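Let us start with what sits on the reacting atoms, and draw the methyl member on the board: `C[C:6]#[N+:9][CH2-:5].C[C:4]#[CH:2]>>C[C:6]1=[N:9][CH2:5][CH:2]=[C:4]1C`. On the left stands `C[C:6]#[N+:9][CH2-:5]`. C6 is triple-bonded to N9, N9 carries the formal positive charge, and C5 is a methylene end with the formal negative charge. The other molecule is `[CH:2]#[C:4]C`, propyne, in all four members: C4 carries a methyl group and C2 carries a hydrogen. Going round the reacting atoms, then, we have a methyl group on C4, one hydrogen on C2, two hydrogens on C5 and the group that varies on C6.

Two bonds form, C6-C4 and C5-C2, and what we get is `C[C:4]1=[CH:2][CH2:5][N:9]=[C:6]1C`. That product is a five-membered ring with one nitrogen in it. In the drawing, C6 and N9 share a double bond, C4 and C2 share a double bond, and C5 is a saturated carbon joined to N9 and C2.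

Now for what differs from member to member. We have methyl in `[CH2-][N+]#CC`, phenyl in `[CH2-][N+]#Cc1ccccc1`, 4-fluorophenyl in `[CH2-][N+]#Cc1ccc(F)cc1` and tert-butyl in `[CH2-][N+]#CC(C)(C)C`. The varying group stands directly on a reacting carbon, and that carbon bonds to C4, the alkyne carbon with the methyl group. As drawn, the four fall into two pairs. Methyl and tert-butyl attach through a saturated carbon, while phenyl and 4-fluorophenyl attach through a carbon of a benzene ring. The fluorine stands para to the point of attachment.

What would one say from these drawings alone? The forecaster reasoned that the barrier would depend on the height of the filled frontier orbital of the dipole and on the cost of distorting both molecules. The forecaster expected the methyl member to have the lowest barrier because the small group would keep that orbital high and would give up no conjugation on bending. The forecaster expected tert-butyl to stand above methyl because its size at C6 would meet the methyl group on C4 during the approach. The forecaster thought that a phenyl ring would conjugate with the dipole and lower the energy of the separated molecule, and that the ring would lose part of this gain on twisting at the transition state. Both ring-bearing members should then stand above the other two. The forecaster judged that the fluorine would pull electron density from the ring and lower the frontier orbital slightly, which would place 4-fluorophenyl just above phenyl.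

Now we need energies. Unless the sentence names something else, read every energy as electronic energy at ωB97M-V/def2-TZVP on geometries from B3LYP-D3(BJ)/def2-SVP in the gas phase and every barrier as measured from the separated molecules. The blind forecast that the barriers would rise in the order the methyl member, the tert-butyl member, the phenyl member and the 4-fluorophenyl member stays open: the calculation does not settle it: in rising order of the barrier in electronic energy above the separated molecules at ωB97M-V/def2-TZVP//B3LYP-D3(BJ)/def2-SVP in the gas phase: the tert-butyl member, 9.3 kcal/mol, and the methyl member, 9.5 kcal/mol, and the phenyl member, 9.8 kcal/mol, and the 4-fluorophenyl member, 10.0 kcal/mol, about the same. Across the four members we have a range of 0.7 kcal/mol between the lowest and the highest value of the barrier in electronic energy above the separated molecules at ωB97M-V/def2-TZVP//B3LYP-D3(BJ)/def2-SVP in the gas phase in the series.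

What else moves from member to member? We take one quantity at a time, starting at the product end of the path. In rising order of the reaction energy in electronic energy between the separate, relaxed molecules of the two sides at ωB97M-V/def2-TZVP//B3LYP-D3(BJ)/def2-SVP in the gas phase: the methyl member, -95.9 kcal/mol; the phenyl member, -93.5 kcal/mol, and the 4-fluorophenyl member, -93.4 kcal/mol, and the tert-butyl member, -93.4 kcal/mol, about the same.

Next comes the new bond C5-C2 at the saddle point: in rising order of the length of C5-C2 at the transition state: the 4-fluorophenyl member, 2.40 Å, and the phenyl member, 2.41 Å, and the tert-butyl member, 2.42 Å, about the same; the methyl member, 2.48 Å.

How far along are the two new bonds at that point? Before we read any bond change, bond orders are Wiberg bond orders in the IAO basis and charges are IAO charges, at B3LYP-D3(BJ)/def2-SVP. The transition state is early in all four members. We take the methyl drawing again: C6-C4 has made 19% of its change in bond order at the transition state of the methyl member, and C5-C2 has made 21% of its change in bond order. On the board beside it goes the phenyl pair: C6-C4 has made 19% of its change in bond order at the transition state of the phenyl member, and C5-C2 has made 22% of its change in bond order. C5-C2 and C6-C4 are about equally far along at the transition state of the tert-butyl member, and C5-C2 and C6-C4 are about equally far along at the transition state of the 4-fluorophenyl member.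

That leaves the charges, atom by atom. The chalk goes to the carbon that bears the varying group, and we write down C6 with a charge of 0.03 e at the transition state of the methyl member and C6 with a charge of 0.01 e at the transition state of the tert-butyl member. Underneath we add C6 with a charge of 0.00 e at the transition state of the phenyl member and C6 with a charge of -0.01 e at the transition state of the 4-fluorophenyl member. Over at the methylene end we write C5 with a charge of -0.24 e at the transition state of the methyl member and C5 with a charge of -0.23 e at the transition state of the tert-butyl member, then C5 with a charge of -0.22 e at the transition state of the phenyl member and C5 with a charge of -0.22 e at the transition state of the 4-fluorophenyl member. On the propyne side, at the carbon that bonds to the methylene end, we finish with C2 with a charge of -0.27 e at the transition state of the methyl member and C2 with a charge of -0.27 e at the transition state of the 4-fluorophenyl member.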